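In `CC[CH:9]=[N+:4]=[N-:3].C/[N:8]=[CH:1]/CC(F)(F)F>>CC[C@H:9]1[N:4]=[N:3][N:8](C)[C@@H:1]1CC(F)(F)F`, the bonds to be made are C9-C1 and N3-N8. As drawn, from left to right, this step is a 1,3-dipolar cycloaddition of a diazo compound to an imine. The diazo compound `CC[CH:9]=[N+:4]=[N-:3]` contains a three-atom chain of C9, N4 and N3 with two drawn double bonds; N4 carries the formal positive charge and the terminal N3 the formal negative charge. C9 bears an ethyl group and one hydrogen. The imine `C/[N:8]=[CH:1]/CC(F)(F)F` has its double bond between C1 and N8, with a methyl group on N8 and, on C1, one hydrogen and a methylene group that carries a trifluoromethyl group. C9-N4 drops to a single bond, and C1-N8 drops to a single bond. The product `CC[C@H:9]1[N:4]=[N:3][N:8](C)[C@@H:1]1CC(F)(F)F` is a neutral five-membered ring, running through C9, N4, N3, N8 and C1 and closing back on C9, and it carries no formal charges. N8 in this ring is bonded to three neighbours: N3, C1 and the methyl carbon. C9 and C1 are adjacent stereocentres as drawn. The level is B3LYP-D3(BJ)/def2-SVP throughout, and the kind of energy is electronic; barriers are heights above the separated molecules; a solvent model enters by single points alone, on the geometries optimised in the gas phase. This step's barrier is 12.5 kcal/mol in a conductor-like polarizable continuum model of acetonitrile and 12.1 kcal/mol in the SMD (solvation model based on density) continuum model of acetonitrile, and the shift is -0.4 kcal/mol. Across the 65 steps counted in this class, the median of the shifts is -0.9 kcal/mol, and -1.5 kcal/mol to -0.4 kcal/mol is the span of eight in ten; this step, itself counted, lies at the upper edge of that span. As for a further step of this class, to get the barrier in the SMD model of acetonitrile, take 0.9 kcal/mol off the one in the conductor-like model of acetonitrile; the margin on that is 0.6 kcal/mol (so far does the span reach from its median); no error of a continuum model is in that margin, only the spread of the shift; with 0.6 kcal/mol of margin on 0.9 kcal/mol, eight cases of ten share the sign of the shift, while its size runs from -1.5 kcal/mol to -0.4 kcal/mol. Worked through for this step, 12.5 kcal/mol less 0.9 kcal/mol equals 11.6 kcal/mol; in the SMD model of acetonitrile the calculation finds 12.1 kcal/mol; the gap, 0.5 kcal/mol, lies inside the margin; with nothing taken off the gap would be 0.4 kcal/mol: on this step the rule does worse than leaving the barrier as it is.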